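`C[N:1]([CH2:5][CH:3]=[CH2:9])[C:6](c1ccccn1)=[CH2:7]>>C/[N:1]=[C:6](\c1ccccn1)[CH2:7][CH2:9][CH:3]=[CH2:5]`

`C[N:1]([CH2:5][CH:3]=[CH2:9])[C:6](C(F)(F)C(F)(F)F)=[CH2:7]>>C/[N:1]=[C:6](\C(F)(F)C(F)(F)F)[CH2:7][CH2:9][CH:3]=[CH2:5]`

One class holds both reactions shown: taken from left to right as drawn, either one is a Claisen-type [3,3]-sigmatropic rearrangement of an allyl vinyl or allyl aryl ether, sulfide or amine.

The 2-pyridyl member and the pentafluoroethyl member share one labelled frame. On the left-hand side, the amine nitrogen N1 bears a methyl group, the allyl chain C5-C3-C9 and the vinyl carbon C6, with double bonds between C3 and C9 and between C6 and C7, and C7 is a methylene end. On the right-hand side of each reaction stands an imine whose carbon, C6, carries the open chain C7-C9-C3-C5. In both reactions, C7-C9 forms and N1-C5 breaks. C6-N1 rises to a double bond, and C5-C3 rises to a double bond. C7-C6 drops to a single bond, and C3-C9 drops to a single bond. The one group that is changed stands on C6 on both sides: the 2-pyridyl member has there a pyridine ring, bound through the ring carbon next to the ring nitrogen, and the pentafluoroethyl member a two-carbon chain bearing five fluorine atoms. C6 is itself an atom whose bonds change, and it is bonded to N1 and C7, the atoms that carry the bonds broken and formed.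

Both reaction energies are defined alike: the difference between the reactant and the product, each at its lowest located minimum, with the left-hand side subtracted; the same structures, those optimised at B3LYP-D3(BJ)/def2-SVP, are used at both levels; reaction energies are ranked with their signs, the more negative being the lower, and not ranked at 1.0 kcal/mol or less apart; neither the kind of energy nor the medium changes: each number is an electronic reaction energy in the gas phase.

The 2-pyridyl member has a reaction energy of -4.8 kcal/mol at B3LYP/def2-SVP, the pentafluoroethyl member one of -6.8 kcal/mol, so that the pentafluoroethyl member lies 2.0 kcal/mol lower.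

At B3LYP-D3(BJ)/def2-SVP, -5.2 kcal/mol is computed as the reaction energy of the 2-pyridyl member, -5.3 kcal/mol as that of the pentafluoroethyl member; with a difference of 0.1 kcal/mol no lower member is named.

The difference, the pentafluoroethyl member's reaction energy less the 2-pyridyl member's, is itself a reaction energy: that of a formal exchange, the pentafluoroethyl member's reaction run forwards and the 2-pyridyl member's run backwards.

From B3LYP/def2-SVP to B3LYP-D3(BJ)/def2-SVP, -0.4 kcal/mol is the shift of the 2-pyridyl member's reaction energy and +1.5 kcal/mol that of the pentafluoroethyl member's; the difference was -2.0 kcal/mol and becomes -0.1 kcal/mol: a change of 1.9 kcal/mol.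

Within the class (1,479 counted pairs from 1,517 reactions), a pair's difference changes by a median of 0.7 kcal/mol, against 1.5 kcal/mol for a reaction energy alone, both as sizes; in eight pairs out of ten the change is 1.5 kcal/mol or less; of 1,088 pairs with a lower member at B3LYP/def2-SVP, that member is still the lower at B3LYP-D3(BJ)/def2-SVP in 931, the other one in 5, and the call is too close in 152; this pair is part of that count.

On a further pair from this class, take the difference at B3LYP-D3(BJ)/def2-SVP to be its value at B3LYP/def2-SVP: within 1.5 kcal/mol of that value eight times out of ten; the ranking is kept in 931 of 1,088 ranked pairs; for a single reaction energy the median shift is 1.5 kcal/mol, two times the difference's 0.7 kcal/mol or more; agreement between the two settings is counted; the accuracy of either level is a separate matter.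

Carried over unchanged, this pair's difference would be off by 1.9 kcal/mol, outside the 1.5 kcal/mol allowed; at B3LYP/def2-SVP the lower reaction energy belongs to the pentafluoroethyl member; at B3LYP-D3(BJ)/def2-SVP the call is too close.

How often such an estimate holds was counted on some computed cases of the class; for further cases it may hold less often.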